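In `F/[CH:6]=[CH:2]/[CH:1]=[CH2:4].C=CC(=O)[CH:7]=[CH2:9]>>C=CC(=O)[C@@H:7]1[CH2:4][CH:1]=[CH:2][C@H:6](F)[CH2:9]1`, C4-C7 and C6-C9 have to form between the two molecules, while C4-C1, C2-C6 and C7-C9 each drop to a single bond and C1-C2 rises to a double bond. The first molecule is an open-chain diene whose four-carbon chain runs C6, C2, C1, C4, with its double bonds between C6 and C2 and between C1 and C4. C6 carries a fluorine atom and one hydrogen. The inner carbons C2 and C1 carry one hydrogen each, and C4 is an unsubstituted methylene end. The second molecule is divinyl ketone, a carbonyl group flanked by two vinyl groups. C7 and C9 make up the vinyl group that reacts: C7 bears the carbonyl group directly, and C9 is a methylene end. The carbonyl carbon links C7 to the second vinyl group. New in the product is a six-membered carbon ring: C4 and C9 are now ring methylene groups, C6 is a ring stereocentre bearing the fluorine, and C7 is a ring stereocentre bearing the carbonyl group. The path runs through an endo transition state, in which the carbonyl group lies s-cis to the reacting C7-C9 double bond and the reacting atoms form a ring of six atoms.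

31 reactions that we have computed ourselves make up a card (a summary in numbers, counted over reactions of one class) of this reaction's class: each is, as drawn, a Diels-Alder reaction; without exception they pair a 1-substituted open-chain diene with a monosubstituted alkene; of each the card counts the path that puts the dienophile's carbonyl, cyano or nitro group on its double bond endo (under the diene, towards its two inner carbons) and places the carbon that bears it 1,3 to the diene's substituted carbon on the new ring. Measured from the separated molecules, every barrier here is an electronic energy at ωB97M-V/def2-TZVP//B3LYP-D3(BJ)/def2-SVP in the gas phase. With 18.5 kcal/mol as their median, eight of ten of the card's barriers fall between 14.6 kcal/mol and 22.4 kcal/mol. As an estimate for a member left out, the median of the others has a mean absolute error of 3.6 kcal/mol; for 10% of the members it lies within two kcal/mol. Estimated from the other members alone, this reaction's barrier is 18.6 kcal/mol. The barrier that the calculation finds for this reaction is 15.0 kcal/mol. This barrier lies inside the span in which eight of ten of the card's barriers lie. The estimate stands 3.6 kcal/mol too high, which is about as large as the 3.6 kcal/mol that the card errs by on the mean. For the two forming bonds the card keeps two counts: one of the shorter and one of the longer in each reaction; at the saddle point, the shorter forming bond (C6-C9 here) spans 2.06 Å to 2.15 Å over the card's middle eight tenths, is estimated at 2.11 Å and calculated at 2.08 Å; the longer forming bond (C4-C7 here) spans 2.33 Å to 2.52 Å over the card's middle eight tenths, is estimated at 2.42 Å and calculated at 2.48 Å.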